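Begin at the reactant end of the path, before any bond has started to change. Here is the whole step as drawn, with the reacting atoms labelled: `COC(=O)c1ccc([C@@:5]2(C)[CH2:9][C:8](=O)[O:6]2)cc1>>COC(=O)c1ccc([C:5](C)=[O:6])cc1.O=[C:8]=[CH2:9]`. As drawn, from left to right, this step is a [2+2] cycloreversion of a beta-lactone to a ketene and a carbonyl compound.

What do you have on the left? One molecule: a methyl ester of a benzoic acid, with a four-membered lactone ring attached to the benzene ring, para to the ester group. Walk round the lactone with me: C5 is joined to C9, C9 to C8, C8 to O6, and O6 back to C5. C8 also carries a carbonyl oxygen outside the ring, which makes it the carbonyl carbon of the lactone. C9 is a methylene carbon, with two hydrogens beside its two ring neighbours.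

What sits on C5? Four different things: the ring atoms C9 and O6, a methyl group and the benzene ring. C5 is a stereocentre, drawn with one defined configuration. The ester group stands on the ring carbon para to the one bonded to C5, and it touches no reacting atom directly.

And on the right? Two molecules. One is a methyl ketone that still carries the ester group: C5 keeps its methyl group and the benzene ring, and O6 is now its carbonyl oxygen. The other is ketene, built from C8 and C9, with the carbonyl oxygen still on C8 and the two hydrogens still on C9.

Which bonds change? Two bonds break: C9-C5 and O6-C8. They lie opposite each other in the ring. No bond forms between atoms that were apart on the left. The other two ring bonds stay in place: C5-O6 rises to a double bond, and C9-C8 rises to a double bond. All four bonds of the ring change, then, and the ring is gone on the right.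

What does that mean for the neighbours? C5 goes from four neighbours to three, and C8 from three to two. The stereocentre at C5 is gone on the right.

Energies are electronic, at B3LYP-D3(BJ)/def2-SVP in the gas phase, counted from the minimum at the reactant end of the path; how far a bond has come means the share made of its change in Wiberg bond order between the path's two ends.

47.5 kcal/mol is the barrier, +20.2 kcal/mol the reaction energy.

The saddle point has C9-C5 at 2.42 Å (bond order 0.28) and O6-C8 at 1.61 Å (bond order 0.61).

On the mean the two breaking bonds have come 56% of their way at the saddle point; the 143 steps of its class computed alike show a median of 62%, eight of ten between 55% and 68%: this step lies at the lower edge of that span, within a point of its end.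

Up to a reaction energy of +25.4 kcal/mol, their median, these steps make up the less uphill half, with saddle points at a median of 57%; the other half at 65%: in this class the bonds have come less far at the saddle points of the less uphill steps; this step is of the less uphill half.

Taken class by class, 87 classes computed alike: the classes' saddle points lie at a median of 27% in the third with the most downhill median reaction energies (-107.9 kcal/mol to -31.5 kcal/mol), 39% in the middle third, 51% in the third at the uphill end (-9.5 kcal/mol to +39.7 kcal/mol); this step's class, at +25.4 kcal/mol, belongs to the last third; for related steps textbooks know this direction, the more downhill the earlier the saddle point, as the Hammond postulate.

Eight of ten or more of the steps of this step's class keep within 7 points of its median; allow for as much on a next step of the class; less far the less uphill that next step is. This step's barrier is better taken from ωB97M-V/def2-TZVP, which on the same geometries gives 54.7 kcal/mol.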